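`C[C:4](=[O:5])[C@H:6](c1cccnc1)[SiH:9](C)C`

C6 is the carbon to watch: it carries a hydrogen, a pyridine ring and a dimethylsilyl group, and its neighbour C4 is the carbonyl carbon of an acetyl group, doubly bonded to O5. The step as drawn is `C[C:4](=[O:5])[C@H:6](c1cccnc1)[SiH:9](C)C>>C/[C:4]([O:5][SiH:9](C)C)=[CH:6]\c1cccnc1`. As drawn, from left to right, this step is a 1,3-shift of a silyl group from carbon to oxygen. The left side, `C[C:4](=[O:5])[C@H:6](c1cccnc1)[SiH:9](C)C`, is a ketone with silicon on the carbon next to the carbonyl, and C6 is drawn there as a stereocentre bearing four different groups. The right side, `C/[C:4](=[CH:6]\c1cccnc1)[O:5][SiH:9](C)C`, is a silyl enol ether: O5 stands between C4 and Si9, and C4 and C6 are the two ends of a carbon-carbon double bond. On this side C6 has three neighbours: its hydrogen, the pyridine ring and C4. C4 has its methyl group, O5 and C6. The new bond is Si9-O5, between the silicon and the oxygen of the former carbonyl group. The bond that is gone is Si9-C6. C6-C4 rises to a double bond, and C4-O5 drops to a single bond. The geometries come from B3LYP-D3(BJ)/def2-SVP and stay the same at both levels; electronic energies in the gas phase are used throughout; reaction energies are differences between the reactant and the product, each at its lowest located minimum. From M06-2X/def2-TZVP to ωB97M-V/def2-TZVP this step's reaction energy goes from -12.2 kcal/mol to -8.9 kcal/mol; the shift is +3.3 kcal/mol. In this class, with 203 steps counted, the median shift is +2.9 kcal/mol, with eight of ten between +2.5 kcal/mol and +3.4 kcal/mol; this step, one of those counted, lies inside that span. As to a further step of the class, the reaction energy at ωB97M-V/def2-TZVP is estimated as the one at M06-2X/def2-TZVP plus 2.9 kcal/mol, with a margin of 0.5 kcal/mol, that span's farthest reach from its median; that margin is on the change of level alone. For this step the rule yields -12.2 kcal/mol plus 2.9 kcal/mol, that is -9.3 kcal/mol, where ωB97M-V/def2-TZVP gives -8.9 kcal/mol, a gap of 0.4 kcal/mol, inside the margin.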